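I look at `[H]/N=C(\N)[C:3]1(/[CH:8]=N/[H])[NH:4]/[C:6]1=N/[H]` beside `[H]/N=C(\N)[C:3](=[NH:4])[C:6](=N\[H])/[CH:8]=N/[H]`, and I begin with what a forecaster thought who saw only these two drawings. The forecaster pictured a shift of a carbon group between neighbouring ring carbons, coupled to the opening of the small ring. It reasoned that the moving carbon would bridge its old and its new partner, roughly equally distant from both. The old bond was expected to be stretched, and the new one was expected to be partly made. The forecaster argued that release of ring tension and a gain in conjugation should make the product much the more stable side, so the transition state should not be late. It reasoned further that a carbon-carbon bond and a ring bond would both have to loosen substantially, so the transition state should not be early either. The forecaster concluded that the transition state would be central. On the barrier, the forecaster thought that carbon shifts with ring cleavage would not come cheap even with the help of ring opening.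

Now I read the drawings myself. The reactant holds a ring of three atoms: C3, N4 and C6. C3 carries an amidine group and the iminomethyl carbon C8. C6 carries an exocyclic imine. In the product the ring is gone. C3-C8 breaks. C6-N4 breaks. C6-C8 forms. C3-N4 rises to a double bond. So the four reacting atoms, C3, N4, C6 and C8, make up a ring of four at the transition state.

Where do the atoms stand at that one picture? The calculation gives C3-C8 at 1.77 Å and C6-N4 at 2.48 Å and C6-C8 at 2.16 Å at the transition state. C8 stands nearer to its old partner than to its new one, so the bridge is less even than the forecaster guessed.

I want bond orders next, and I fix their meaning: the charges are IAO charges and the bond orders are of Wiberg's kind, in the IAO basis, at B3LYP-D3(BJ)/def2-SVP on the data set's geometries. The calculation gives a bond order of 0.54 for C3-C8 at the transition state and a bond order of 0.25 for C6-C8. For the ring bond it gives a bond order of 0.21 for C6-N4, and beside it a bond order of 1.31 for C3-N4. On how far each has come: C6-N4 has made 84% of its change in bond order, and C3-C8 has made 47% of its change in bond order. For the new bond, C6-C8 has made 24% of its change in bond order. I set the three side by side: on average the three forming and breaking bonds stand at 52% of their change in bond order.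

The charges come next. The calculation gives N4 with a charge of -0.65 e and C6 with a charge of 0.29 e.

Now the energies. I state the convention: barriers are counted from the reactant as the data set optimised it on its own; unless something else is named they are given in electronic energy, in the gas phase, at B3LYP-D3/TZVP. The saddle point and the energies, at B3LYP-D3/TZVP, come from the RGD1 data set, which assigned the saddle point to this reaction with a trained classifier and reports no path followed from it at a DFT level; ours, on the data set's geometries, are the bond orders and charges, at B3LYP-D3(BJ)/def2-SVP. The data set lists this step in the opposite direction: the side told here as the reactant is the one that it lists as the product, and the barrier told here is counted from the data set's own energies of the saddle point and of that side.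

How high is the climb? The calculation gives a barrier of 58.4 kcal/mol in electronic energy at B3LYP-D3/TZVP in the gas phase (above the reactant as the data set optimised it on its own). Between the two sides it gives a reaction energy of -16.0 kcal/mol in electronic energy at B3LYP-D3/TZVP in the gas phase (between the molecules of the two sides, each as the data set optimised it on its own). For the way back it gives a reverse barrier in electronic energy at B3LYP-D3/TZVP in the gas phase (above the product as the data set optimised it on its own) that comes to 74.5 kcal/mol.

I go through the verdicts one at a time. On the look of the transition state: the blind forecast that the transition state would be central holds: this is a central transition state. On the breaking carbon-carbon bond: the blind forecast of 1.95 Å for C3-C8 at the transition state came out 0.18 Å too long. On the forming carbon-carbon bond: the forecast of 2.05 Å for C6-C8 came out 0.11 Å too short, which counts as a hit. On the barrier: the blind forecast of 32.0 kcal/mol for the barrier in electronic energy at B3LYP-D3/TZVP in the gas phase (above the reactant as the data set optimised it on its own) came out 26.4 kcal/mol too low.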